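The forecaster could see the drawn structures and the bonds that change, and it could see no number from the calculation. The step as drawn is `O=C[C:7]([O:6][CH2:8][CH:9]=[CH2:2])=[CH2:1]>>O=C[C:7](=[O:6])[CH2:1][CH2:2][CH:9]=[CH2:8]`.

As drawn, from left to right, this step is a Claisen-type [3,3]-sigmatropic rearrangement of an allyl vinyl or allyl aryl ether, sulfide or amine.

Read the left side atom by atom. C7 carries the formyl group, a double bond to the methylene end C1, and O6. O6 links C7 to C8, and C8 is a methylene group joined to C9, which is double bonded to the methylene end C2. On the right side, C7 is a ketone carbon with O6 as its oxygen. It still carries the formyl group, so the two carbonyl groups sit side by side. C1 and C2 are now two methylene groups joined to each other, and C9 and C8 end the chain as a double bond.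

That drawing fixes the bookkeeping. C1-C2 forms and O6-C8 breaks. C7-O6 rises to a double bond, C8-C9 rises to a double bond, C1-C7 drops to a single bond and C9-C2 drops to a single bond. The path in question has C1, C7, O6, C8, C9 and C2 as a ring of six atoms at the transition state. These atoms lie roughly as in the boat form of cyclohexane, and their layout is a boat.

The forecaster judged that a boat path would sit above the chair path of the same system. It reasoned that eclipsing along the forming and breaking bonds would cost energy. The forecaster thought the formyl group on C7 would lower the barrier somewhat against the ether that lacks it. It reasoned that this group would polarize the vinyl ether double bond as the new carbonyl developed at C7. It expected the bare allyl part to change nothing. The forecaster inferred its barrier from that of a parent boat path, trimmed for the formyl group.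

For the geometry, the forecaster pictured a rather dissociative transition state with bond breaking ahead of bond making. It expected O6-C8 to be stretched and C1-C2 to be still a long contact. The forecaster argued that the step should be strongly downhill because a carbonyl would replace an enol ether. The forecaster concluded that the transition state would be early, with the forming bond far from complete.

Now to the calculation, and to energies. For these, barriers are counted from the reactant at its lowest located minimum; unless something else is named they are given in free energy (harmonic, 1 atm), in the gas phase, at ωB97M-V/def2-TZVP//B3LYP-D3(BJ)/def2-SVP. Across the whole step the calculation has a -16.7 kcal/mol reaction energy in free energy (harmonic, 1 atm) between the separate, relaxed molecules of the two sides at ωB97M-V/def2-TZVP//B3LYP-D3(BJ)/def2-SVP in the gas phase. The climb comes out as a barrier of 35.3 kcal/mol in free energy (harmonic, 1 atm) above the reactant at its lowest located minimum at ωB97M-V/def2-TZVP//B3LYP-D3(BJ)/def2-SVP in the gas phase. The blind forecast of 31.0 kcal/mol for the barrier in free energy (harmonic, 1 atm) above the reactant at its lowest located minimum at ωB97M-V/def2-TZVP//B3LYP-D3(BJ)/def2-SVP in the gas phase came out 4.3 kcal/mol too low.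

Next, the shape of the route itself. The path runs in one stage.

The carbon-oxygen bond that breaks is the one to look at now. Here the calculation has O6-C8 measuring 1.42 Å at the reactant end of the path and O6-C8 measuring 1.97 Å at the transition state. The forecast of 1.95 Å for O6-C8 came out 0.02 Å too short, which counts as a hit.

The carbon-carbon bond that forms comes next. The optimised structures show C1-C2 measuring 1.54 Å at the product end of the path and C1-C2 measuring 2.36 Å at the transition state. The forecast of 2.25 Å for C1-C2 came out 0.11 Å too short, which counts as a hit.

Distances give only part of what a chemist wants, so the electrons come next. By bond order is meant the Wiberg bond order in the IAO basis, by charge the IAO charge, at B3LYP-D3(BJ)/def2-SVP. The two bonds in play show a bond order of 0.31 for C1-C2 at the transition state and a bond order of 0.40 for O6-C8. Among the other ring bonds, the calculation has a bond order of 1.38 for C7-O6 and a bond order of 1.41 for C8-C9. Beside these stand a bond order of 1.45 for C1-C7 and a bond order of 1.53 for C9-C2.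

The atoms of the breaking bond can be read the same way. On the oxygen, the calculation sets O6 with a charge of -0.33 e at the reactant end of the path against O6 with a charge of -0.42 e at the transition state. At the carbon end, it sets C8 with a charge of -0.04 e at the reactant end of the path against C8 with a charge of -0.12 e at the transition state.

The remaining question is where the transition state stands on the road from reactant to product. C1-C2 has covered 31% of the way to its product bond order, and O6-C8 has covered 58% of the way to its product bond order. O6-C8 is further along than C1-C2 at the transition state, with a synchronicity of 0.71 at the transition state. The two forming and breaking bonds have made 45% of their change in bond order on average at the transition state. The blind forecast that the transition state would be early does not hold: this is a central transition state.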